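Two bonds have to break in `C[c:8]1[n:9][n:2][n:5](-c2ccccc2C=O)[n:6]1>>C[C:8]#[N+:6][N-:5]c1ccccc1C=O.[N:9]#[N:2]`: C8-N9 and N5-N2.

The step drawn here, read from left to right, is a loss of dinitrogen from a 2-substituted tetrazole to a nitrile imine.

Left side, one molecule: `C[c:8]1[n:9][n:2][n:5](-c2ccccc2C=O)[n:6]1`. Its core is a five-membered tetrazole ring, and going round it the atoms are C8, N9, N2, N5, N6, then back to C8. C8 carries a methyl group. N5 carries a benzene ring through one ring carbon, and the neighbouring carbon of that benzene ring carries an aldehyde group.

Right side, two molecules. One is the nitrile imine `C[C:8]#[N+:6][N-:5]c1ccccc1C=O`, an open chain: the methyl group on C8, C8-N6 drawn as a triple bond, then N6 with a formal plus charge, bonded to N5 with a formal minus charge. N5 is the atom bonded to the benzene ring. The other is dinitrogen, `[N:9]#[N:2]`, made of N9 and N2, with N2-N9 drawn as a triple bond.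

Note for later: no bond on the right joins atoms that were unbonded on the left. C8-N6 and N2-N9 are both ring bonds in the tetrazole, each drawn as a triple bond on the right. The two charges in the nitrile imine stand on neighbouring atoms, N6 and N5.

Electronic energies in the gas phase are used throughout; both levels are run on one set of geometries, from B3LYP-D3(BJ)/def2-SVP; reaction energies are differences between the separate, relaxed molecules of the two sides.

At M06-2X/def2-TZVP this step's reaction energy is 12.3 kcal/mol; at ωB97M-V/def2-TZVP it is 17.4 kcal/mol; the shift is +5.1 kcal/mol.

Over 274 counted steps of this class, the median shift is +3.6 kcal/mol, with eight of ten between +3.0 kcal/mol and +5.4 kcal/mol; among those counted, this step lies inside that span.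

For a further step in this class, the class's rule gives its reaction energy at ωB97M-V/def2-TZVP as the one at M06-2X/def2-TZVP plus 3.6 kcal/mol, with a margin of 1.8 kcal/mol, that span's farthest reach from its median; it is the shift's spread that the margin measures: how near either level comes to the true value is another matter.

On this step: 12.3 kcal/mol plus 3.6 kcal/mol gives 15.9 kcal/mol, against 17.4 kcal/mol at ωB97M-V/def2-TZVP, 1.5 kcal/mol away, inside the margin.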